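The two reactions differ in one group: the trimethylsiloxy member `C[Si](C)(C)Oc1cc[c:7]2c(c1)[c:8]([C:1](=[O:2])[O-:6])[n:3][o:5]2` carries a trimethylsiloxy group where the 4-cyanophenyl member `N#Cc1ccc(-c2cc[c:7]3c(c2)[c:8]([C:1](=[O:2])[O-:6])[n:3][o:5]3)cc1` carries a 4-cyanophenyl group. Everything else in the two anions is alike: a fused five-membered ring in which C8 bears the carboxylate carbon C1, N3 is bonded to C8, and O5 links N3 to the benzo carbon C7. The step as drawn for the trimethylsiloxy member is `C[Si](C)(C)Oc1cc[c:7]2c(c1)[c:8]([C:1](=[O:2])[O-:6])[n:3][o:5]2>>C[Si](C)(C)Oc1cc[c:7]([O-:5])c([C:8]#[N:3])c1.[C:1](=[O:2])=[O:6]`. Two bonds break in this drawing, C1-C8 and N3-O5; carbon dioxide departs as C1-O6 becomes a double bond, C8 and N3 stand joined by a triple bond, and O5 remains on C7 as the negatively charged oxygen. The varied group sits on the benzo ring, on the carbon para to C7, and that carbon is bonded to none of the atoms C1, C8, N3 and O5.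

What does the exchange of this group do to the barrier? Does the transition state differ at N3-O5, at C1-C8, or at neither? And where does each member end up? For the energies, the level is ωB97M-V/def2-TZVP//B3LYP-D3(BJ)/ma-def2-SVP (with p functions on hydrogen) in a conductor-like polarizable continuum model of acetonitrile, the energies are given in electronic energy and a barrier is counted from the reactant at its lowest located minimum, unless something else is named; the geometries were optimised in that medium too. Going from the 4-cyanophenyl member to the trimethylsiloxy member raises the barrier in electronic energy above the reactant at its lowest located minimum at ωB97M-V/def2-TZVP//B3LYP-D3(BJ)/ma-def2-SVP (with p functions on hydrogen) in a conductor-like polarizable continuum model of acetonitrile by 2.9 kcal/mol, from 27.7 kcal/mol to 30.6 kcal/mol.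

For the transition states, the bond orders are of Wiberg's kind, in the IAO basis, at B3LYP-D3(BJ)/ma-def2-SVP (with p functions on hydrogen). O5 is the atom on C7, para to the varied group, and the bond to ask about next is N3-O5. The optimised structures have N3-O5 at 2.11 Å at the transition state of the 4-cyanophenyl member and N3-O5 at 2.14 Å at the transition state of the trimethylsiloxy member. Turning to C1-C8, the bond that carries the carboxylate carbon, and to how far each bond has come, the two members are about the same in the C1-C8 distance, the share of its change in bond order that C1-C8 has made and the share of its change in bond order that N3-O5 has made, all at the transition state. Which of the two breaking bonds has come further within each member? At the transition state of the 4-cyanophenyl member, N3-O5 is further along than C1-C8, and N3-O5 is further along than C1-C8 at the transition state of the trimethylsiloxy member. Along the path, the transition state is central in both members.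

Where does the step end, once carbon dioxide and the anion stand apart? In the calculation, the reaction energy in electronic energy between the separate, relaxed molecules of the two sides at ωB97M-V/def2-TZVP//B3LYP-D3(BJ)/ma-def2-SVP (with p functions on hydrogen) in a conductor-like polarizable continuum model of acetonitrile for the trimethylsiloxy member, -20.4 kcal/mol, is higher than that for the 4-cyanophenyl member, -23.9 kcal/mol. A second computed pair of barriers closes the comparison, and the barrier in electronic energy above the reactant at its lowest located minimum at B3LYP-D3(BJ)/ma-def2-SVP (with p functions on hydrogen) in a conductor-like polarizable continuum model of acetonitrile for the 4-cyanophenyl member, 19.5 kcal/mol, is lower than that for the trimethylsiloxy member, 22.8 kcal/mol.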